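Two bonds have to be made in `[Cl:5][C:6][Cl:7].CC(=O)[C:1]#[C:8]C(C)(C)C>>CC(=O)[C:1]1=[C:8](C(C)(C)C)[C@:6]1([Cl:5])[Cl:7]`: C6-C1 and C6-C8, both to the carbon that carries Cl5 and Cl7. No bond breaks as drawn. C1-C8, a triple bond in the reactant, stands as a double bond in the product, inside a three-membered ring of C1, C8 and C6. C1 bears the acetyl group and C8 the tert-butyl group.

As drawn, from left to right, this step is an addition of a singlet carbene to an alkyne (a cyclopropene forms).

Which structures do the energies rest on? The saddle point and the minima on both sides were optimised at B3LYP-D3(BJ)/def2-SVP in gas phase. Every other level below is a single point on those geometries.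

How high is the barrier at the level of the geometry? The level is B3LYP-D3(BJ)/def2-SVP in the gas phase and the energies are given in electronic energy, unless something else is named; a barrier is counted from the complex of the two partners. The carbene and the alkyne have to pass a barrier of 1.5 kcal/mol in electronic energy above the complex of the two partners at B3LYP-D3(BJ)/def2-SVP in the gas phase.

What does B3LYP/def2-SVP make of this saddle point? On those geometries the step comes to a barrier of 3.4 kcal/mol in electronic energy above the complex of the two partners at B3LYP/def2-SVP//B3LYP-D3(BJ)/def2-SVP in the gas phase. And M06-2X/6-31G(d)? Here the calculation has a barrier of 2.1 kcal/mol in electronic energy above the complex of the two partners at M06-2X/6-31G(d)//B3LYP-D3(BJ)/def2-SVP in the gas phase. What of M06-2X/def2-TZVP? The same geometries yield a barrier of 3.7 kcal/mol in electronic energy above the complex of the two partners at M06-2X/def2-TZVP//B3LYP-D3(BJ)/def2-SVP in the gas phase. And PBE0-D3(BJ)/def2-TZVP? The step now shows a barrier of 1.2 kcal/mol in electronic energy above the complex of the two partners at PBE0-D3(BJ)/def2-TZVP//B3LYP-D3(BJ)/def2-SVP in the gas phase. What, finally, of ωB97X-D/def2-TZVP? The step comes out with a barrier of 4.6 kcal/mol in electronic energy above the complex of the two partners at ωB97X-D/def2-TZVP//B3LYP-D3(BJ)/def2-SVP in the gas phase.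

What separates the complex of the two partners from the cyclopropene `CC(=O)C1=C(C(C)(C)C)C1(Cl)Cl` at the far end of the path? The step itself has a reaction energy in electronic energy between the minima at the two ends of the path at B3LYP-D3(BJ)/def2-SVP in the gas phase that comes to -68.3 kcal/mol. Next come a reaction energy in electronic energy between the minima at the two ends of the path at B3LYP/def2-SVP//B3LYP-D3(BJ)/def2-SVP in the gas phase that comes to -67.0 kcal/mol and a reaction energy in electronic energy between the minima at the two ends of the path at M06-2X/6-31G(d)//B3LYP-D3(BJ)/def2-SVP in the gas phase that comes to -72.9 kcal/mol. Then stand a reaction energy in electronic energy between the minima at the two ends of the path at M06-2X/def2-TZVP//B3LYP-D3(BJ)/def2-SVP in the gas phase that comes to -66.3 kcal/mol and a reaction energy in electronic energy between the minima at the two ends of the path at PBE0-D3(BJ)/def2-TZVP//B3LYP-D3(BJ)/def2-SVP in the gas phase that comes to -71.2 kcal/mol. The series closes with a reaction energy in electronic energy between the minima at the two ends of the path at ωB97X-D/def2-TZVP//B3LYP-D3(BJ)/def2-SVP in the gas phase that comes to -66.4 kcal/mol.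

What does the dispersion term do to the barrier? At B3LYP-D3(BJ)/def2-SVP, in electronic energy, the D3(BJ) dispersion term lowers the barrier, counted from the complex of the two partners, by 2.0 kcal/mol.

How far, then, does each single point stand from the level of the geometry? Take the levels in the order used for the barriers. Going from B3LYP-D3(BJ)/def2-SVP to M06-2X/6-31G(d)//B3LYP-D3(BJ)/def2-SVP, in electronic energy in the gas phase, moves the barrier, counted from the complex of the two partners, by 0.6 kcal/mol, which counts as about the same. Next, going from B3LYP-D3(BJ)/def2-SVP to M06-2X/def2-TZVP//B3LYP-D3(BJ)/def2-SVP, in electronic energy in the gas phase, raises the barrier, counted from the complex of the two partners, by 2.2 kcal/mol. Then, going from B3LYP-D3(BJ)/def2-SVP to PBE0-D3(BJ)/def2-TZVP//B3LYP-D3(BJ)/def2-SVP, in electronic energy in the gas phase, moves the barrier, counted from the complex of the two partners, by 0.2 kcal/mol, which counts as about the same. Last, going from B3LYP-D3(BJ)/def2-SVP to ωB97X-D/def2-TZVP//B3LYP-D3(BJ)/def2-SVP, in electronic energy in the gas phase, raises the barrier, counted from the complex of the two partners, by 3.1 kcal/mol.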